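Bonds lead the account of the step `[Au+:5]<-1(<-[C:7](#[C:3]1C)c1cc(C2CCCC2)cc(NC(=[O:1])c2cnccc2)c1[NH2:4])<-[P:6](C)(C)C>>[Au:5](<-[P:6](C)(C)C)[C:7]1c2cc(C3CCCC3)cc(NC(c3cccnc3)=[O:1])c2[NH2+:4][C:3]=1C`: by the drawing, C3-N4 forms, and Au5-C3 breaks. What happens here is the attack of an ortho heteroatom on an aryl alkyne bound to gold. Arrows in the drawing mark atoms through which ligands lend electrons to the metal, and neighbouring carbons with arrows are held side-on as one unit. Energies and coordinates are those of OrbMol v2 (a neural network potential). At the start Au5 bears trimethylphosphine, and its side-on hold spans C7 and C3, the alkyne carbons. C7 sits on a benzene ring, and C3 bears a methyl group. The neighbouring ring carbon bears N4, an amine nitrogen that holds H4. Beside it stands an amide nitrogen, whose carbonyl carbon holds O1 and a pyridine ring, and a cyclopentyl group sits on the same benzene ring. The system carries one positive charge, and the counterion was left out.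

How does gold move along the alkyne as the step proceeds? Au5-C3 stands at 2.68 Å at the saddle point, against 2.29 Å at the start and 3.06 Å at the end, and Au5-C7 goes from 2.27 Å through 2.12 Å in the transition state to 2.07 Å. The angle Au5-C7-C3 moves from 75° at the start to 102° at the transition state and to 127° at the end. How far apart do N4 and C3 stand on the way to the new bond? At the saddle point C3-N4 is 2.42 Å, at the end 1.50 Å. What becomes of the alkyne itself? C7-C3 goes from 1.23 Å at the start to 1.25 Å at the transition state and to 1.34 Å at the end. What angle do P6, Au5 and C7 make? The angle P6-Au5-C7 goes from 174° at the transition state to 179° at the end. Does the contact between H4 and O1 last through the step? The contact H4···O1 is 1.9 Å at the start, 1.9 Å at the saddle point and 1.8 Å at the end. The final structure holds a new ring fused to the benzene ring, built from N4, C3, C7 and the ring carbons between them, with gold on C7 and H4 still on the charged N4.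

OrbMol v2 approximates ωB97M-V/def2-TZVPD; a small network trained at this level on like steps corrected its electronic energies. Zero-point energy is left out of the electronic energies. The measure is gas-phase electronic energy, from the first minimum. The path runs through a saddle point 8.3 kcal/mol above the start. A single initial conformer stands behind the barrier. The step ends 20.1 kcal/mol below its start. Just this step of the cycle was calculated.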